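Begin at the reactant end, with every bond as drawn on the left of the scheme: `C[N:1]=[N+:8]=[N-:3].C/[CH:7]=[CH:9]\C1OCCO1>>C[N:1]1[N:8]=[N:3][C@@H:9](C2OCCO2)[C@H:7]1C`. The step drawn here, read from left to right, is a 1,3-dipolar cycloaddition of an azide to an alkene.

Two molecules stand on the left. In the azide, N1 carries the methyl group, N8 sits in the middle of the three nitrogens with the formal plus charge, and N3 at the open end has the formal minus charge. In the alkene, C7 and C9 share the double bond. C7 carries a methyl group, and C9 carries a five-membered ring with two oxygens in it. That ring is drawn the same on both sides of the arrow.

Now read across the arrow. Two bonds form: N1-C7 and N3-C9. The product holds a new ring of five atoms. It runs from N1 through N8 and N3 to C9, then C7, and back to N1. C7-C9 drops to a single bond, and N1-N8 drops to a single bond as well. N8-N3 is drawn double on both sides of the arrow. The formal charges on N8 and N3 are gone on the right. C7 and C9 each bear a hydrogen, and both are stereocentres in the product as drawn.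

What a chemist planning this step wants from the calculation is the height of the climb and where along the path its top lies. For the numbers below, unless something else is named, barriers are counted from the complex of the two partners and given in electronic energy, in the gas phase, at B3LYP-D3(BJ)/def2-SVP. By bond order is meant the Wiberg bond order in the IAO basis, by charge the IAO charge. On the overall form of the path, the path has a single stage.

The atoms to watch are N1 with C7 and N3 with C9, the two pairs that have to join. For these pairs, the point at 5% of the stretch of the path in which the bonds change has an electronic energy at B3LYP-D3(BJ)/def2-SVP in the gas phase of 12.0 kcal/mol above the complex of the two partners, with 2.53 Å for N1-C7 (bond order 0.06), 2.57 Å for N3-C9 (0.06).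

Where does the transition state lie? The transition state lies at 42% of the stretch of the path in which the bonds change. How high is it? The calculation gives a 20.3 kcal/mol barrier at B3LYP-D3(BJ)/def2-SVP in the gas phase, in electronic energy, above the complex of the two partners. Beside it stands a 24.3 kcal/mol barrier at ωB97M-V/def2-TZVP//B3LYP-D3(BJ)/def2-SVP in the gas phase, in electronic energy, above the complex of the two partners. How far have the bond changes come at that place? Judged by how far the bond changes have come at the transition state, 33% on average (under 40% early, over 60% late), the transition state is early; the per cent of the stretch says where it lies on the way, which is another measure.

Looking again at N1 with C7 and N3 with C9, the point at 42% of the stretch of the path in which the bonds change has an electronic energy at B3LYP-D3(BJ)/def2-SVP in the gas phase of 20.3 kcal/mol above the complex of the two partners, with 2.18 Å for N1-C7 (bond order 0.31), 2.16 Å for N3-C9 (0.34).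

From the point at 42% of that stretch the energy has 44.2 kcal/mol yet to fall to the minimum at the product end of the path. For the whole step, the computed result is a reaction energy of -23.9 kcal/mol at B3LYP-D3(BJ)/def2-SVP in the gas phase, in electronic energy, between the minima at the two ends of the path.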